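`C[N-:8][N+:5]#[C:2]c1ccccc1.Br[C:9]#[CH:7]`

In one partner a methyl group sits on N8, a terminal atom of a three-atom chain; N5 stands in the middle of that chain, and a phenyl ring sits on C2 at its other end. As drawn, N8 carries the negative charge and N5 the positive one, and N5 is joined to C2 by a triple bond. In the other partner a bromine atom sits on C9 and a hydrogen on C7, and these two carbons are joined by a triple bond. The reaction as drawn runs `C[N-:8][N+:5]#[C:2]c1ccccc1.Br[C:9]#[CH:7]>>C[n:8]1[n:5][c:2](-c2ccccc2)[c:9](Br)[cH:7]1`.

As drawn, from left to right, this step is a 1,3-dipolar cycloaddition of a nitrile imine to an alkyne.

Two bonds form, C2-C9 and N8-C7. Each end of the chain thus meets one carbon of the triple bond: the phenyl-bearing C2 meets the bromine-bearing C9, and the methyl-bearing N8 meets C7, the carbon with the hydrogen. The drawn product holds a five-membered ring with three substituents, the methyl group, the phenyl ring and the bromine atom, beside one ring hydrogen. In that ring the bromine-bearing carbon stands between the phenyl-bearing carbon and the carbon with the hydrogen. C2-N5 and C9-C7, both triple on the left, are ring bonds on the right.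

The drawn structures hold no energies; from here on the calculation speaks. Here the level is B3LYP-D3(BJ)/def2-SVP in the gas phase, energies are told in electronic energy and a barrier is measured from the complex of the two partners, save where something else is named. The bond orders are of Wiberg's kind, in the IAO basis and the charges are IAO charges.

The atoms to watch are C2 with C9 and N8 with C7. 2% of the way along the stretch of the path in which the bonds change, the electronic energy at B3LYP-D3(BJ)/def2-SVP in the gas phase lies 7.9 kcal/mol above the complex of the two partners; C2-C9 measures 2.66 Å (bond order 0.07), N8-C7 measures 2.58 Å (0.08). The path runs in one stage.

Where does the transition state lie? The transition state lies at 20% of the stretch of the path in which the bonds change. How high does it stand? In the calculation the climb comes out as a barrier of 10.4 kcal/mol at B3LYP-D3(BJ)/def2-SVP in the gas phase, in electronic energy, above the complex of the two partners. Beside it stands a barrier of 11.7 kcal/mol at ωB97M-V/def2-TZVP//B3LYP-D3(BJ)/def2-SVP in the gas phase, in electronic energy, above the complex of the two partners. How far have the forming bonds come there? At the transition state the two forming bonds stand, on average, at 15% of their change in bond order; under 40% counts as early and over 60% as late, so it is early; the per cent of the stretch measures something else, the place on the way.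

The pairs C2 with C9 and N8 with C7 come up once more. 24% of the way along the stretch of the path in which the bonds change, the electronic energy at B3LYP-D3(BJ)/def2-SVP in the gas phase lies 10.0 kcal/mol above the complex of the two partners; C2-C9 measures 2.33 Å (bond order 0.25), N8-C7 measures 2.36 Å (0.24). At 24% of that stretch the path is not yet at its end: the energy there lies 119.5 kcal/mol above the minimum at the product end of the path. For the step as drawn the calculation finds a reaction energy of -109.5 kcal/mol at B3LYP-D3(BJ)/def2-SVP in the gas phase, in electronic energy, between the minima at the two ends of the path.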